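`N#[C:7][N+:9]#[C-:3].C=[C:6]=[O:1]>>C=[C:6]([O:1][C:3]#[N:9])[C:7]#N` Of the atoms of the isocyanide group, the ketene carbonyl and the cyano carbon, whose charge turns more negative than any other on the way to the transition state?

As drawn, one molecule is an isocyanide whose nitrogen bears a cyano group; the other is a ketene, a methylene end joined to a carbonyl group. In the product a cyanate group and a cyano group sit on one alkene carbon. O1-C3 forms, C6-C7 forms and C7-N9 breaks, and the reacting atoms make a ring of five atoms at the transition state. In the calculation, where the path begins, the two partners lie side by side in one complex.

The IAO charges on the labelled atoms, at B3LYP-D3(BJ)/def2-SVP, in e, each at the reactant end of the path, at the transition state and at the product end: C3 0.07, 0.07, 0.29; O1 -0.29, -0.18, -0.24; C6 0.44, 0.30, 0.17; C7 0.24, 0.20, 0.10; N9 -0.11, -0.27, -0.26. N9 is the isocyanide nitrogen, drawn with a positive formal charge between the terminal carbon C3 and the cyano carbon C7; on the way to the transition state N9 has become more negative by 0.16 e: the largest such shift among the labelled atoms. O1 is the oxygen of the ketene carbonyl, bonded to C6 alone on the reactant side of the drawing; on the way to the transition state O1 has become more positive by 0.11 e: the largest such shift among the labelled atoms.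

Again reactant end, transition state, product end of the path: the Wiberg orders (IAO basis, at B3LYP-D3(BJ)/def2-SVP) of the bonds that change: O1-C3 0.00, 0.92, 1.14; C6-C7 0.00, 0.38, 1.08; C7-N9 1.19, 1.16, 0.00; C3-N9 2.40, 1.78, 2.78; C6-O1 2.03, 1.31, 0.94. O1-C3 joins the ketene oxygen to the terminal isocyanide carbon, and C7-N9 holds the cyano group on the isocyanide nitrogen; among the bonds that form or break the one furthest along at the transition state is O1-C3, which forms, at 81% of its change in bond order; the one least far along is C7-N9, which breaks, at 2%. The synchronicity at the transition state is 0.47: it is counted only over the bonds that form or break (O1-C3, C6-C7 and C7-N9), not over those that only change their order, and 1 would mean that all of them have gone through the same share of their change in bond order. Reactant end of the path, transition state, product end: in that order, the sum of the Wiberg orders of the changing bonds that end at one atom: N9 (C7-N9 and C3-N9): 3.59, 2.94, 2.78, the transition state's neither the lowest nor the highest of the three by as much as 0.10; O1 (O1-C3 and C6-O1): 2.03, 2.23, 2.08, the transition state's the highest of the three. For the joining of the ketene and the isocyanide, the computed path has a barrier in electronic energy above the separated molecules at ωB97M-V/def2-TZVP//B3LYP-D3(BJ)/def2-SVP in the gas phase that comes to 68.6 kcal/mol.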